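The forecaster thought first of the new ring: `C[N+:5](=[CH2:6])[N-:3]C(=O)C(F)(F)F.O=[N+]([O-])[CH:7]=[CH2:9]>>C[N:5]1[CH2:6][CH2:9][C@H:7]([N+](=O)[O-])[N:3]1C(=O)C(F)(F)F`. As drawn, from left to right, this step is a 1,3-dipolar cycloaddition of an azomethine imine to an alkene. Partner A is `[CH2:6]=[N+:5](C)[N-:3]C(=O)C(F)(F)F`, which bears N3, N5 and C6, and partner B is `[CH2:9]=[CH:7][N+](=O)[O-]`, which bears C7 and C9.

Take the drawing slowly with me. What do you see in partner A? N3 carries the trifluoroacetyl group and the formal negative charge. N5 carries the methyl group and the formal positive charge, and a double bond joins it to the methylene carbon C6. And in partner B? C7 carries the nitro group, and C9 is the bare methylene end of the alkene. Which bonds must change? Two bonds form, C6-C9 and N3-C7. C6-N5 drops to a single bond, and so does C9-C7. The product as drawn holds a five-membered ring.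

Now put yourself where the forecaster stood, with the structures and nothing else. Where should the reactive ends lie? The forecaster reasoned that the nitro group would withdraw density strongly from the alkene. It concluded that C9 would be the most electrophilic site. The forecaster expected N3 to act as the nucleophilic end of the dipole, with its donating power tempered by the neighbouring carbonyl. It mistook N3-C7 for the polar pairing, though the polar match for N3 is C9, and it thought that C6-C9 would join the two remaining termini.

Which new bond should move ahead at the saddle point? The forecaster argued that C6-C9 would be the more advanced one, since there the electrophilic carbon would meet the methylene end of the dipole. It expected N3-C7 to trail, since that bond would join a nitrogen under a deactivating trifluoroacetyl group to the nitro-bearing carbon.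

How high should the barrier be? The forecaster thought that the acyl group would stabilise the dipole by delocalising the anion. It judged that the alkene would be strongly activated, and it reasoned from these two features to a figure for the barrier. And the look of the saddle point? The forecaster pictured long forming bonds and a product ring still far from formed, and it concluded that the transition state would be early.

Now open the calculation, and begin with the geometry. How long is C6-C9 at the saddle point? The optimised structure has a C6-C9 distance of 2.09 Å at the transition state. The forecast of 2.20 Å for C6-C9 is 0.11 Å longer than the calculated value and counts as a hit. And the bond on the nitrogen side? Here the structure shows an N3-C7 distance of 2.32 Å. The forecast of 2.50 Å for N3-C7 is 0.18 Å longer than the calculated value. For scale, the finished ring carries a C6-C9 distance of 1.54 Å at the product end of the path and an N3-C7 distance of 1.43 Å.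

How far have the bonds come? Charges are IAO charges and bond orders are Wiberg bond orders in the IAO basis, at B3LYP-D3(BJ)/def2-SVP. Among the new bonds you find C6-C9 with a bond order of 0.44 at the transition state and N3-C7 with a bond order of 0.24. The drawn double bonds appear as C6-N5 with a bond order of 1.36 and C9-C7 with a bond order of 1.49. C6-C9 stands at 44% of its change in bond order, and N3-C7 stands at 23% of its change in bond order. On average the two forming bonds stand at 34% of their change in bond order. The blind forecast that the transition state would be early holds: the saddle point is early. The path has a single stage.

How much charge has crossed between the partners at that point? Partner A has given up 0.09 e of charge at the transition state, and partner B has taken up 0.09 e of charge at the transition state. Which orbital pair stands closer? The gap from the HOMO of partner A to the LUMO of partner B at B3LYP-D3(BJ)/def2-SVP, 4.0 eV, is smaller than the gap from the HOMO of partner B to the LUMO of partner A at B3LYP-D3(BJ)/def2-SVP, 5.8 eV.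

Now the energies, and you need their convention: the level is ωB97M-V/def2-TZVP//B3LYP-D3(BJ)/def2-SVP in the gas phase, the energies are given in electronic energy and a barrier is counted from the separated molecules, unless something else is named. What does reaching the saddle point cost each partner? For partner A the calculation charges 15.3 kcal/mol of electronic energy to distort partner A into its transition-state shape at B3LYP-D3(BJ)/def2-SVP in the gas phase. For partner B the bill is 8.1 kcal/mol of electronic energy to distort partner B into its transition-state shape at B3LYP-D3(BJ)/def2-SVP in the gas phase. The contact between them brings an electronic interaction energy of -21.8 kcal/mol between the two distorted partners at the transition state at B3LYP-D3(BJ)/def2-SVP in the gas phase. The whole step comes with a -48.3 kcal/mol reaction energy at ωB97M-V/def2-TZVP//B3LYP-D3(BJ)/def2-SVP in the gas phase, in electronic energy, between the separate, relaxed molecules of the two sides. And the barrier itself? Level after level on the same structures (the saddle point and the minima on both sides, from B3LYP-D3(BJ)/def2-SVP), the barrier in electronic energy above the separated molecules in the gas phase reads 8.0 kcal/mol at B3LYP-D3(BJ)/def2-TZVP, 11.2 kcal/mol at ωB97X-D/def2-TZVP and 10.0 kcal/mol at ωB97M-V/def2-TZVP. The blind forecast of 15.0 kcal/mol for the barrier in electronic energy above the separated molecules at ωB97M-V/def2-TZVP//B3LYP-D3(BJ)/def2-SVP in the gas phase lies 5.0 kcal/mol over the calculated value.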